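`C/[N:8]=[N+:3](\C)[N-:1]C(=O)C(F)F.CO[C:6]#[CH:9]>>CO[C:6]1=[CH:9][N:8](C)[N:3](C)[N:1]1C(=O)C(F)F`

`C/[N:8]=[N+:3](\C)[N-:1]C(=O)C(F)F.C[C:6]#[CH:9]>>C[N:8]1[N:3](C)[N:1](C(=O)C(F)F)[C:6](C)=[CH:9]1`

One class holds both reactions shown: taken from left to right as drawn, either one is a 1,3-dipolar cycloaddition of an azimine to an alkyne.

The methoxy member and the methyl member differ in one group, the one on C6: a methoxy group in the methoxy member, a methyl group in the methyl member. On the left-hand side of each reaction stand two molecules. One is the same azimine in both members, an open chain of N8, N3 and N1 with a methyl group on N8, a methyl group on N3 and a difluoroacetyl group on N1; N8 is double-bonded to N3, N3 carries a formal positive charge and N1 a formal negative one. The other is a terminal alkyne, with the triple bond C9-C6, a hydrogen on C9 and the varied group on C6. On the right-hand side of each stands one neutral molecule with a ring of five atoms: N1, N3, N8, C9 and C6. It has two bonds that the left-hand side lacks, N8-C9 and N1-C6. No bond is gone outright: N8-N3 drops to a single bond, and C9-C6 is a double bond in place of the triple one. The varied group sits directly on C6 on both sides, an atom whose bonds change: at one end of the alkyne on the left, on a ring atom bonded to N1 and C9 on the right.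

A reaction energy is, for both members, the difference between the separate, relaxed molecules of the two sides, left-hand side subtracted from right-hand side; what is compared throughout is the electronic reaction energy in the gas phase; reactants and products keep the structures optimised at B3LYP-D3(BJ)/def2-SVP, at whichever level their energy is computed; lower means further towards the negative; at 1.0 kcal/mol or less apart, two reaction energies are too close to call.

The methoxy member has a reaction energy of -62.1 kcal/mol at B3LYP/def2-SVP, the methyl member one of -57.5 kcal/mol; the methoxy member's reaction energy is the lower of the two, by 4.6 kcal/mol.

For the reaction energy at B3LYP-D3(BJ)/def2-SVP the calculation returns -70.0 kcal/mol for the methoxy member and -65.4 kcal/mol for the methyl member: the methoxy member is lower in reaction energy by 4.6 kcal/mol.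

Run the methyl member's reaction forwards and the methoxy member's backwards, on paper: the energy of that exchange is the methyl member's reaction energy less the methoxy member's.

As the level changes, the methoxy member's reaction energy shifts by -7.9 kcal/mol, the methyl member's by -7.9 kcal/mol; the difference is +4.6 kcal/mol both times: unchanged to the tenth.

In this class, where 590 pairs of 390 reactions are counted, signs aside, the median is 8.0 kcal/mol for a reaction energy's shift and 0.5 kcal/mol for a difference's change, and 0.9 kcal/mol bounds the change in eight pairs out of ten; a lower member is named at B3LYP/def2-SVP in 477 pairs; at B3LYP-D3(BJ)/def2-SVP that member stays lower in 439, gives way in none, and the call is too close in 38; this pair is one of the pairs counted for the class.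

For a pair of the class that was not counted, take the difference at B3LYP-D3(BJ)/def2-SVP to be its value at B3LYP/def2-SVP: within 0.9 kcal/mol of that value eight times out of ten; the lower member stays the lower in 439 of 477 pairs that can be ranked; for a single reaction energy the median shift is 8.0 kcal/mol: at least twice a difference's 0.5 kcal/mol; whether either level is right in itself, these counts do not say.

In this pair the difference is the same to the tenth at both settings, within the rule's 0.9 kcal/mol; and the methoxy member keeps the lower reaction energy from B3LYP/def2-SVP to B3LYP-D3(BJ)/def2-SVP.

How often such an estimate holds was counted on some computed cases of the class; for further cases it may hold less often.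

With the geometries unchanged, a better level, ωB97M-V/def2-TZVP, gives reaction energies of -68.1 kcal/mol for the methoxy member and -62.0 kcal/mol for the methyl member.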